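Student: My notes quote several barriers for this one saddle point, so which number is "the barrier"?

Tutor: Let us begin with the structures and leave the energies for later. The reaction as drawn is `CC(=O)/[CH:9]=[N+:5](/C)[O-:4].C/[CH:6]=[CH:2]\CC#N>>CC(=O)[C@H:9]1[N:5](C)[O:4][C@H:2](CC#N)[C@@H:6]1C`. Look at the left-hand molecule. C9 carries one hydrogen and the carbonyl group of a methyl ketone. N5 carries a methyl group and O4, with a positive formal charge on N5 and a negative one on O4. In the alkene, C6 bears a methyl group, and C2 bears a methylene group that leads on to the cyano group.

As drawn, from left to right, this step is a 1,3-dipolar cycloaddition of a nitrone to an alkene.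

C9-C6 forms and O4-C2 forms, and a ring of five atoms closes through C9, N5, O4, C2 and C6. C9-N5 drops to a single bond, and so does C6-C2. The saddle point we follow is endo, with methyl as the reference group, and has the ketone's carbonyl group s-trans to the reacting C9-N5 double bond. How high is the climb to it? What becomes of that height when the kind of energy changes, and when the level or the medium changes? One saddle point can carry several correct numbers, and each number comes with its own setting.

We work from the setting, unless another is named: electronic energy, ωB97M-V/def2-TZVP//B3LYP-D3(BJ)/def2-SVP, the gas phase, with a barrier measured from the separated molecules. There the calculation gives a barrier of 14.8 kcal/mol at ωB97M-V/def2-TZVP//B3LYP-D3(BJ)/def2-SVP in the gas phase, in electronic energy, above the separated molecules.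

Now go through the kinds of energy, one at a time. With zero-point energy in the count, the saddle point carries a barrier of 16.1 kcal/mol at ωB97M-V/def2-TZVP//B3LYP-D3(BJ)/def2-SVP in the gas phase, in electronic energy with zero-point energy, above the separated molecules. Enthalpy comes next, with a barrier of 15.5 kcal/mol at ωB97M-V/def2-TZVP//B3LYP-D3(BJ)/def2-SVP in the gas phase, in enthalpy, above the separated molecules. The free energy brings a barrier of 30.0 kcal/mol at ωB97M-V/def2-TZVP//B3LYP-D3(BJ)/def2-SVP in the gas phase, in free energy (harmonic, 1 atm), above the separated molecules. Seen from the geometries' own method, the barrier, counted from the separated molecules, rises by 15.2 kcal/mol when free energy (harmonic, 1 atm) takes the place of electronic energy at B3LYP-D3(BJ)/def2-SVP in the gas phase. The low modes can be handled another way, and that version has a barrier of 30.2 kcal/mol at ωB97M-V/def2-TZVP//B3LYP-D3(BJ)/def2-SVP in the gas phase, in free energy (low modes after Grimme, 1 atm), above the separated molecules.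

The standard state remains. The standard state of a free energy for dissolved molecules is a reference concentration, a fixed number of moles per litre, at which each species is counted, where the gas-phase convention fixes a pressure. On that footing the saddle point carries a barrier of 28.1 kcal/mol at ωB97M-V/def2-TZVP//B3LYP-D3(BJ)/def2-SVP in the gas phase, in free energy (harmonic, 1 M), above the separated molecules. The companion figure is a barrier of 28.3 kcal/mol at ωB97M-V/def2-TZVP//B3LYP-D3(BJ)/def2-SVP in the gas phase, in free energy (low modes after Grimme, 1 M), above the separated molecules.

Now keep the structures as they are and change the method alone. With the saddle point and the minima on both sides kept as optimised at B3LYP-D3(BJ)/def2-SVP, the barrier in electronic energy above the separated molecules in the gas phase comes to 9.9 kcal/mol at B3LYP-D3(BJ)/def2-SVP, 11.1 kcal/mol at M06-2X/6-31G(d), 15.9 kcal/mol at M06-2X/def2-TZVP and 14.8 kcal/mol at ωB97M-V/def2-TZVP. Taking the shifts one at a time, going from B3LYP-D3(BJ)/def2-SVP to M06-2X/6-31G(d)//B3LYP-D3(BJ)/def2-SVP, in electronic energy in the gas phase, raises the barrier, counted from the separated molecules, by 1.2 kcal/mol. Likewise, going from B3LYP-D3(BJ)/def2-SVP to M06-2X/def2-TZVP//B3LYP-D3(BJ)/def2-SVP, in electronic energy in the gas phase, raises the barrier, counted from the separated molecules, by 6.0 kcal/mol.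

Solvent comes last, with two continuum models for each of two solvents. For the first solvent, at B3LYP-D3(BJ)/def2-SVP, in electronic energy, a conductor-like polarizable continuum model of acetonitrile in place of the gas phase raises the barrier, counted from the separated molecules, by 4.4 kcal/mol. Its second model tells us that at B3LYP-D3(BJ)/def2-SVP, in electronic energy, the SMD (solvation model based on density) continuum model of acetonitrile in place of the gas phase raises the barrier, counted from the separated molecules, by 4.5 kcal/mol. Turning to the other solvent, at B3LYP-D3(BJ)/def2-SVP, in electronic energy, a conductor-like polarizable continuum model of toluene in place of the gas phase raises the barrier, counted from the separated molecules, by 2.4 kcal/mol. Its second model tells us that at B3LYP-D3(BJ)/def2-SVP, in electronic energy, the SMD (solvation model based on density) continuum model of toluene in place of the gas phase raises the barrier, counted from the separated molecules, by 3.3 kcal/mol.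

Where does the step lead? The path closes with a reaction energy of -15.6 kcal/mol at B3LYP-D3(BJ)/def2-SVP in the gas phase, in electronic energy, between the minima at the two ends of the path. It also closes with a reaction energy of -24.2 kcal/mol at ωB97M-V/def2-TZVP//B3LYP-D3(BJ)/def2-SVP in the gas phase, in electronic energy, between the minima at the two ends of the path.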